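The bonds to be made and broken can all be read from one drawn change: `O=[C:4]=[CH2:6].C[Si](C)(C)[CH:5]=[C:3]=O>>C[Si](C)(C)[C@@H:5]1[C:4](=O)[CH2:6][C:3]1=O`. The step drawn here, read from left to right, is a [2+2] cycloaddition of two ketenes to a cyclobutane-1,3-dione. Two new bonds are needed: C6-C3 forms, and C4-C5 forms. Neither molecule has a bond that is drawn as breaking. C6-C4 drops to a single bond, and C5-C3 drops to a single bond.

The first partner is the parent ketene, `[CH2:6]=[C:4]=O`. Its chain has three heavy atoms: a methylene end C6, a central carbon C4 and an oxygen. C4 carries two double bonds, one to C6 and one to its oxygen, and it bears no hydrogen. The second partner, `C[Si](C)(C)[CH:5]=[C:3]=O`, has the same chain of three heavy atoms. Its end carbon C5 bears one hydrogen and a trimethylsilyl group, and its central carbon C3 carries two double bonds, one to C5 and one to its oxygen.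

The two new bonds pair the atoms crosswise. The methylene end C6 of the parent ketene joins the central carbon C3 of the silylated ketene. The silyl-bearing end C5 of the silylated ketene joins the central carbon C4 of the parent ketene. Each new bond thus links an end carbon of one molecule to the central carbon of the other.

The product, `C[Si](C)(C)[CH:5]1[C:4](=O)[CH2:6][C:3]1=O`, contains a new four-membered ring of carbon atoms, in the order C3, C5, C4, C6. C3 and C4 are now ring ketone carbons, each bearing its oxygen, and they stand opposite each other. C5 bears its hydrogen and the trimethylsilyl group, and C6 is a ring methylene carbon.

B3LYP-D3(BJ)/def2-SVP for energies, geometries and harmonic frequencies alike, ideal gases at 298.15 K and 1 atm each; in this class two molecules meet at the saddle point, and barriers count from the separated molecules. From electronic to Gibbs free energy a barrier adds three changes: zero-point energy, thermal enthalpy, and entropy times minus the temperature. 22.2 kcal/mol in electronic energy, 35.4 kcal/mol in free energy: a correction of +13.2 kcal/mol. Two molecules become one unit at the saddle point, so free motion turns into vibration: the entropy term alone comes to +12.2 kcal/mol. Four in five of 99 counted reactions of the class show a correction from +12.9 kcal/mol to +14.7 kcal/mol, median +13.8 kcal/mol; here it lies inside that range. What to try on a further reaction of the class: add 13.8 kcal/mol, allow a margin of 0.9 kcal/mol; at least four cases in five stayed inside that. For this reaction the sum is 36.0 kcal/mol, the computed barrier 35.4 kcal/mol: a gap of 0.6 kcal/mol, inside the margin.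

How often such an estimate holds was counted on some computed cases of the class; for further cases it may hold less often.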